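Four bonds have to change in `[H]/N=[CH:5]\C.C=[CH:9][NH2:7]>>[H]/N=[C:5](\C)[NH2:7].C=[CH2:9]`: H5-C9 and C5-N7 have to be made, C5-H5 and N7-C9 have to be broken. Sorted by what happens to the bonds, this step stands with steps that start from two molecules, from a public data set, recomputed alike, in which likewise a carbon-hydrogen bond forms, a carbon-nitrogen bond forms, a carbon-hydrogen bond breaks and a carbon-nitrogen bond breaks. In the steps of one class the same bonds change and the same ones share an atom; the members have at most 9 non-hydrogen atoms.

One of the two molecules is ethanimine, a small imine with two carbons: C5 carries H5, a methyl group and a double bond to a nitrogen that has one hydrogen of its own. The other is vinylamine: C9 carries N7, one hydrogen of its own and a double bond to a terminal methylene group, and N7 is an amino nitrogen with two hydrogens. Neither molecule carries a formal charge, and neither holds a ring as drawn. The two carbons C5 and C9 trade a hydrogen for an amino group. At the saddle point, C5, H5, C9 and N7 form a ring of four atoms. C5 now bears N7 in place of H5, beside its methyl group and the imine nitrogen, and the molecule is acetamidine. C9 now bears the former H5 in place of N7, beside its own hydrogen and the methylene group, and the molecule is ethene.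

On geometries from B3LYP-D3(BJ)/def2-SVP throughout: electronic energies in the gas phase, with barriers from the separated molecules. 71.1 kcal/mol at B3LYP-D3(BJ)/def2-SVP, 78.0 kcal/mol at ωB97M-V/def2-TZVP: this step's barrier moves by +6.9 kcal/mol between the two. The class's own record, 60 steps computed alike: a median move of +6.6 kcal/mol, eight of ten from +4.9 kcal/mol to +11.8 kcal/mol: this step lies inside that span. The barrier at ωB97M-V/def2-TZVP of a next step computed alike is estimated by its barrier at B3LYP-D3(BJ)/def2-SVP with the class's median added, give or take 5.2 kcal/mol: of the steps counted, eight of ten or more bear that out. This step's own barriers, 71.1 kcal/mol at B3LYP-D3(BJ)/def2-SVP and 78.0 kcal/mol at ωB97M-V/def2-TZVP, differ by 6.9 kcal/mol; the sum with the median, 77.7 kcal/mol, is 0.3 kcal/mol off, within the allowance. The 60 steps counted include this step.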